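`CO[C:2]1=[CH:3][CH:9]=[CH:4]C1.O=C/[CH:6]=[CH:8]/Cl`

Student: When someone quotes "the barrier" of this cycloaddition, which number do they mean?

Tutor: Let us begin with the ring of six reacting atoms at the saddle point: C2, C3, C9 and C4 of the diene `COC1=CC=CC1`, and C6 and C8 of its partner `O=C/C=C/Cl`. Here is the whole step with labels: `CO[C:2]1=[CH:3][CH:9]=[CH:4]C1.O=C/[CH:6]=[CH:8]/Cl>>CO[C@@:2]12C[C@@H:4]([CH:9]=[CH:3]1)[C@@H:6](C=O)[C@@H:8]2Cl`. Two bonds form, C2-C8 and C4-C6. C3-C9 rises to a double bond, while C2-C3, C9-C4 and C8-C6 each drop to a single bond. C2 bears the methoxy group, C8 the chlorine and C6 the aldehyde group, and the shape of the transition state is endo, with the diene s-cis. That much the drawings tell us. How high is the saddle point, and how does the figure depend on the way it is quoted?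

A convention has to come before any value: what follows is electronic energy at ωB97M-V/def2-TZVP on geometries from B3LYP-D3(BJ)/def2-SVP in the gas phase wherever nothing else is named, with each barrier counted from the separated molecules. In that convention the calculation finds a 14.9 kcal/mol barrier in electronic energy above the separated molecules at ωB97M-V/def2-TZVP//B3LYP-D3(BJ)/def2-SVP in the gas phase.

Now we go through the kinds of energy in turn. With vibrations in their ground states counted in, we have a 16.7 kcal/mol barrier in electronic energy with zero-point energy above the separated molecules at ωB97M-V/def2-TZVP//B3LYP-D3(BJ)/def2-SVP in the gas phase. The thermal terms then lead to a 15.9 kcal/mol barrier in enthalpy above the separated molecules at ωB97M-V/def2-TZVP//B3LYP-D3(BJ)/def2-SVP in the gas phase. Next comes a 30.2 kcal/mol barrier in free energy (harmonic, 1 atm) above the separated molecules at ωB97M-V/def2-TZVP//B3LYP-D3(BJ)/def2-SVP in the gas phase. At the geometry's own level, going from electronic energy to free energy (harmonic, 1 atm) at B3LYP-D3(BJ)/def2-SVP in the gas phase raises the barrier, counted from the separated molecules, by 15.3 kcal/mol.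

Soft vibrations can be handled in another way. In the treatment after Grimme, the entropy of each vibration is placed between that of a harmonic oscillator and that of a free rotor, closer to the rotor the softer the vibration is, while zero-point energy and enthalpy stay harmonic. Treated so, the same saddle point shows a 30.6 kcal/mol barrier in free energy (low modes after Grimme, 1 atm) above the separated molecules at ωB97M-V/def2-TZVP//B3LYP-D3(BJ)/def2-SVP in the gas phase.

What do other levels make of the same geometries? Side by side, the barrier in electronic energy above the separated molecules in the gas phase, always with the saddle point and the minima on both sides as optimised at B3LYP-D3(BJ)/def2-SVP, comes to 9.0 kcal/mol at B3LYP-D3(BJ)/def2-SVP, 20.7 kcal/mol at B3LYP/6-31G(d), 14.2 kcal/mol at B3LYP-D3(BJ)/def2-TZVP, 13.2 kcal/mol at ωB97X-D/def2-SVP and 14.9 kcal/mol at ωB97M-V/def2-TZVP. As single shifts, set against B3LYP-D3(BJ)/def2-SVP, B3LYP/6-31G(d)//B3LYP-D3(BJ)/def2-SVP raises the barrier, counted from the separated molecules, by 11.7 kcal/mol, both in electronic energy in the gas phase. Likewise, set against B3LYP-D3(BJ)/def2-SVP, B3LYP-D3(BJ)/def2-TZVP//B3LYP-D3(BJ)/def2-SVP raises the barrier, counted from the separated molecules, by 5.2 kcal/mol, both in electronic energy in the gas phase, and set against B3LYP-D3(BJ)/def2-SVP, ωB97X-D/def2-SVP//B3LYP-D3(BJ)/def2-SVP raises the barrier, counted from the separated molecules, by 4.2 kcal/mol, both in electronic energy in the gas phase.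

What does a surrounding medium do? For acetonitrile, going from the gas phase to a conductor-like polarizable continuum model of acetonitrile at B3LYP-D3(BJ)/def2-SVP, in electronic energy, moves the barrier, counted from the separated molecules, by 0.5 kcal/mol, which counts as about the same, whereas going from the gas phase to the SMD (solvation model based on density) continuum model of acetonitrile at B3LYP-D3(BJ)/def2-SVP, in electronic energy, raises the barrier, counted from the separated molecules, by 1.3 kcal/mol. For toluene, going from the gas phase to a conductor-like polarizable continuum model of toluene at B3LYP-D3(BJ)/def2-SVP, in electronic energy, moves the barrier, counted from the separated molecules, by 0.3 kcal/mol, which counts as about the same, and going from the gas phase to the SMD (solvation model based on density) continuum model of toluene at B3LYP-D3(BJ)/def2-SVP, in electronic energy, raises the barrier, counted from the separated molecules, by 1.3 kcal/mol.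

One choice is still open, the standard state, and with it changed the computed result is a 28.8 kcal/mol barrier in free energy (low modes after Grimme, 1 M) above the separated molecules at ωB97M-V/def2-TZVP//B3LYP-D3(BJ)/def2-SVP in the gas phase.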